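`C[Si](C)(C)O[C:6](=[CH2:3])[CH2:2][S@@:5](C)=[O:4]`

A trimethylsilyloxy group sits on the alkene carbon C6 and a methylsulfinyl group on the methylene carbon C2 in the reaction as drawn: `C[Si](C)(C)O[C:6](=[CH2:3])[CH2:2][S@@:5](C)=[O:4]>>C[Si](C)(C)O[C:6]([CH2:3][O:4][S:5]C)=[CH2:2]`. The step drawn here, read from left to right, is a [2,3]-sigmatropic rearrangement of an allylic sulfoxide or selenoxide (the Mislow-Evans type). The reactant is at once a silyl enol ether and a sulfoxide. C6 is double-bonded to the terminal methylene carbon C3 and single-bonded to C2, while S5 carries a methyl group and the oxygen O4 besides C2. The carbon C3 bears two hydrogens. The new bond C3-O4 forms between this terminal methylene carbon and the sulfinyl oxygen, and C2-S5 breaks. C3-C6 drops to a single bond, and C6-C2 rises to a double bond. The product is a sulfenate ester: C3 is a methylene carbon joined to C6 and O4, and C2 is the terminal carbon of the alkene. In the product, S5 has single bonds to O4 and to the methyl carbon, and it is drawn as a stereocentre in the reactant alone. Every structure stays as optimised in the gas phase; a solvent model changes the energy alone; the barriers told here are electronic energies, all at B3LYP-D3(BJ)/def2-SVP; the zero of every barrier is the reactant at its lowest located minimum. In the gas phase this step's barrier is 18.6 kcal/mol; in a conductor-like polarizable continuum model of toluene it is 19.3 kcal/mol; that makes a shift of +0.7 kcal/mol. Among the steps counted for the class, 157 in all, the median of the shifts is +1.5 kcal/mol, and +1.0 kcal/mol to +1.8 kcal/mol is the span of eight in ten; this step, itself counted, lies below that span. For a further step that belongs to this class, add 1.5 kcal/mol to the value in the gas phase, and the result estimates that step's barrier in the conductor-like model of toluene, the margin being 0.5 kcal/mol, the span's greatest distance from the median; the margin takes up the spread of the shift: how near a continuum model comes to a real solvent is another matter. Carried out on this step, the rule gives 18.6 kcal/mol plus 1.5 kcal/mol, that is 20.1 kcal/mol, beside 19.3 kcal/mol computed in the conductor-like model of toluene; the gap, 0.8 kcal/mol, lies outside the margin; the barrier in the gas phase, left as it is, lies 0.7 kcal/mol from the value computed in the conductor-like model of toluene: nearer than the rule's estimate. With the geometries unchanged, a better level, ωB97M-V/def2-TZVP, gives this step a gas-phase barrier of 31.9 kcal/mol.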